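`C[c:2]1c[cH:7][c:11](-[c:4]2[c:3]([O:5]Cc3ccccc3)ccc(C(F)(F)F)[cH:8]2)[n:6]1-[c:1]1c(F)ccc(C(=O)O)[cH:12]1`

The part that moves is the bond C4-C11, which joins the benzene ring at C4 to the five-membered ring at C11: `C[c:2]1c[cH:7][c:11](-[c:4]2[c:3]([O:5]Cc3ccccc3)ccc(C(F)(F)F)[cH:8]2)[n:6]1-[c:1]1c(F)ccc(C(=O)O)[cH:12]1`. Where will your numbers come from? OrbMol v2 (a neural network potential) produced the geometries and energies. And what kind of motion are you looking at? No bond forms or breaks: this is a turn around the bond linking two aromatic rings, by way of the flat form. What stands around the turning bond? Next to the axis, N6 bears an aryl ring, C7 bears a hydrogen, C3 bears an ether oxygen and C8 bears a hydrogen. In the flat form C3 lines up with C7, and C8 with N6. A second flat form, C3 beside N6, was left out.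

A forecaster, given only the drawing and the motion, pictured O5 swinging towards H7 while H8 swung towards N6 and its aryl group. The forecaster judged the O5 to H7 contact mild, perhaps even weakly attractive, as the five-membered ring splayed its substituents outward and the benzyloxy group could turn its carbon away. The real cost, the forecaster thought, lay on the other side, where H8 had to press against C1, the carbon of the aryl ring bonded to N6. That ring stood roughly perpendicular to the five-membered ring, so H8 met the edge of its face rather than a full ortho group, and tilting and opening of bond angles could relieve some of the strain. The forecaster also counted on regained conjugation between the two rings, helped by the electron-rich five-membered ring and the acceptor trifluoromethyl group, to offset part of that cost. The forecast was a moderate barrier, far too small to hold the two forms apart, and a strongly twisted start, with the alkoxy-bearing ring leaning against the aryl ring on N6.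

What did the calculation find? The scale is gas-phase electronic energy, from the starting form. The path opens with a climb of 6.8 kcal/mol to the saddle point. A single starting conformer lies behind the barrier. Counted from the start, the final form is 2.0 kcal/mol higher, leaving a return barrier of 4.8 kcal/mol. For the barrier the forecast stood at 7.0 kcal/mol, 0.2 kcal/mol too high. How does the geometry move along the path? The twist about C4-C11 goes from about 50° in the first minimum to 0° at the transition state and to about 45° in the second minimum. The guess for the twist at the start, 58°, lay about 8° too wide. The torsion angle C3-C4-C11-N6 is 180° in the transition state. C4-C11 is 1.48 Å at the saddle, against 1.47 Å in the first minimum and 1.47 Å in the second minimum. Where do the two rings meet? On the edge where C3 faces C7, the closest contact at the saddle point is O5···H7 at 2.15 Å. Where C8 passes N6, H8···C1 closes to 2.20 Å at the transition state. In the first minimum the angle C4-C11-C7 is 132°, at the saddle point 130°, in the second minimum 132°. N6-C1 turns as well on the way. And what stands behind these energies? The potential was trained to match ωB97M-V/def2-TZVPD.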